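Which bonds change in `C/[C:3](=[N:5]\c1ccc(Br)cc1)[O:6][c:7]1ccccc1>>C[C:3]([N:5](c1ccc(Br)cc1)[c:7]1ccccc1)=[O:6]`, and how far can I rely on its barrier when I turn to a next step of the same class?

The step drawn here, read from left to right, is a Chapman rearrangement.

C7-N5 has to form and C7-O6 has to break. Those are the two bonds made and broken, and both belong to one atom: C7, the ring carbon of the phenyl group that is joined to oxygen in the reactant. Two further bonds change their order in the same step: O6-C3 rises to a double bond, and C3-N5 drops to a single bond.

Now take the reactant slowly, one reacting atom at a time. It is an imidate. C3 is the imidate carbon, and it carries a methyl group, a double bond to N5 and a single bond to O6. N5 carries, beside C3, a phenyl ring with a bromine para to the nitrogen. O6 links C3 to C7, and through that link the unsubstituted phenyl ring hangs on the rest of the molecule. The methyl group stays on C3 throughout, and the bromophenyl ring stays on N5 with its bromine in place.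

The product is an amide. New in it is the C7-N5 bond, which leaves N5 bearing three groups: C3, the phenyl ring and the bromophenyl ring. O6 is now the carbonyl oxygen on C3, bonded to that carbon alone.

The geometries come from B3LYP-D3(BJ)/def2-SVP; the barriers, electronic energies in the gas phase, count from the reactant at its lowest located minimum. 42.1 kcal/mol at B3LYP-D3(BJ)/def2-SVP, 41.7 kcal/mol at B3LYP-D3(BJ)/def2-TZVP: this step's barrier moves by -0.4 kcal/mol between the two. Eight of ten of the 117 steps of its class computed alike show a move between -1.8 kcal/mol and +0.1 kcal/mol, with a median of -0.5 kcal/mol: this step lies inside that span. The class's median move, -0.5 kcal/mol, is small: what counts on a next step of this class computed alike is the allowance: the barrier at B3LYP-D3(BJ)/def2-SVP with the median added came within 1.3 kcal/mol of the barrier at B3LYP-D3(BJ)/def2-TZVP in eight of ten or more of these steps. For this step too the sum came within the allowance: 41.6 kcal/mol, 0.1 kcal/mol from its barrier at B3LYP-D3(BJ)/def2-TZVP; with nothing added the two barriers lie 0.4 kcal/mol apart; this step is itself among the 117 steps counted.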